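Notes to self, groups and neighbours straight off the drawing: `C[C:7]1=[C:3](C)[C@H:9](c2ccco2)[C:5]1=O>>C[C:7](/[C:3](C)=[CH:9]\c1ccco1)=[C:5]=O`.

The step drawn here, read from left to right, is an electrocyclic ring opening of a cyclobutenone to a vinylketene.

The ring of the reactant has four carbons: C7, C3, C9 and C5. C5 is the carbonyl carbon, with its oxygen outside the ring, and its two ring neighbours are C7 and C9. C7 and C3 are the two alkene carbons of the ring, and each bears one methyl group, so that double bond carries no hydrogen. C9 is the saturated ring carbon, lying between C3 and C5. It bears one hydrogen and a furyl group, bonded through the furan carbon next to the furan oxygen. C9 is the one stereocentre of the reactant, and the drawing gives its configuration. The carbonyl group therefore has the methyl-bearing C7 on one side and the furyl-bearing C9 on the other. The furan ring stands outside the changes: its drawn bonds are the same on both sides of the arrow.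

Now the bonds. C5-C9 breaks, and that opens the ring. No bond forms between atoms that were unconnected. C5-C7 rises to a double bond. C3-C9 rises to a double bond. C7-C3 drops to a single bond. One molecule goes in, one comes out, with the same atoms.

New in the product: an open chain with a ketene end, where C5 bears just its oxygen and C7 and is doubly bonded to each. Also new is the alkene at C3-C9, drawn with the furyl group and C7 cis across it. C9 is now an alkene carbon and a stereocentre no more.

B3LYP-D3(BJ)/def2-SVP, gas phase, for energies, geometries and harmonic frequencies alike; in this class one molecule passes through the saddle point, and both barriers count from the minimum at the reactant end of the path.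

Vibrations keep half a quantum each even at absolute zero: the zero-point energy; its change on the way to the saddle point goes into the barrier.

This reaction's barrier: 26.7 kcal/mol in electronic energy, 25.0 kcal/mol with zero-point energy; the correction is -1.7 kcal/mol.

Over 96 counted reactions of the class: a median of -1.6 kcal/mol, -1.8 kcal/mol to -1.4 kcal/mol for four in five.

For a further reaction of the class: its electronic barrier less 1.6 kcal/mol, margin 0.2 kcal/mol: enough in at least four of five counted reactions.

For this reaction the median correction gives 25.1 kcal/mol, the computed barrier 25.0 kcal/mol: a gap of 0.1 kcal/mol, inside the margin.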